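`[CH2:5]=[N+:8]=[N-:2].COC(=O)[C:9](OC(C)=O)=[CH2:4]>>COC(=O)[C@:9]1(OC(C)=O)[N:2]=[N:8][CH2:5][CH2:4]1`

`[CH2:5]=[N+:8]=[N-:2].CC[C:9](C(=O)OC)=[CH2:4]>>CC[C@:9]1(C(=O)OC)[N:2]=[N:8][CH2:5][CH2:4]1`

The two reactions drawn here belong to one class: read from left to right, each is a 1,3-dipolar cycloaddition of a diazo compound to an alkene.

The single change between the two structures is the group on C9: the acetoxy member carries an acetoxy group there, joined through an oxygen atom, and the ethyl member carries an ethyl group, joined through a carbon atom. The rest of the drawing is shared. One partner in both reactions is diazomethane, a chain of three atoms in which the methylene carbon C5 is bonded to the positively charged N8, and N8 to the negatively charged end atom N2. The other partner is an alkene whose methylene end C4 is double-bonded to C9, and C9 also bears a methyl ester group. Two bonds form: C5-C4 links the two carbon ends, and N2-C9 links the end nitrogen to the substituted alkene carbon. No bond breaks outright, but C5-N8 drops to a single bond, and C4-C9 drops to a single bond. The varied group therefore sits directly on a reacting atom, the one that gains the new bond to N2. Each product is an uncharged five-membered ring of C9, N2, N8, C5 and C4, with its two nitrogen atoms adjacent and doubly bonded, and with C9 bearing the ester group and the varied group.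

Each structure is optimised at B3LYP-D3(BJ)/def2-SVP, and the harmonic frequencies are computed on it at the same level; all barriers here come from one level, B3LYP-D3(BJ)/def2-SVP, in the gas phase; a gap is called only where it is larger than 1.0 kcal/mol; the two barriers have the same kind of zero: the separated molecules; the zero-point-corrected energy is the electronic energy plus the zero-point energy of the harmonic vibrations.

In electronic energy, the acetoxy member has a barrier of 5.0 kcal/mol and the ethyl member one of 6.7 kcal/mol; the gap is 1.7 kcal/mol, and the lower barrier is the acetoxy member's.

In the zero-point-corrected energy the barrier is 7.0 kcal/mol for the acetoxy member and 8.6 kcal/mol for the ethyl member; between the two lies a gap of 1.6 kcal/mol, the acetoxy member being the lower.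

Going from electronic energy to the zero-point-corrected energy, the barrier of the acetoxy member moves by +2.0 kcal/mol, that of the ethyl member by +1.9 kcal/mol; the ethyl member's barrier less the acetoxy member's makes a gap of +1.7 kcal/mol before the change and of +1.6 kcal/mol after, a move of 0.1 kcal/mol.

Over 122 counted pairs, made of 139 reactions of this class, the sizes of the moves have these medians: 1.9 kcal/mol for a barrier, 0.2 kcal/mol for a gap; for eight of ten gaps the move is 0.3 kcal/mol or less; among the 102 pairs with a called gap in electronic energy the order is the same in the zero-point-corrected energy for 102, the other way round for none and too close to call for none; this pair is one of those counted.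

When a further pair of the class is taken up, what the gap is in electronic energy serves as the estimate in the zero-point-corrected energy, and eight of ten stay within 0.3 kcal/mol of that; a single barrier is another matter: its median move, 1.9 kcal/mol, is at least twice the gap's, 0.2 kcal/mol; none of these numbers says how accurate the harmonic treatment is.

With 0.1 kcal/mol, the move of this pair's gap lies within the allowance of 0.3 kcal/mol; the acetoxy member has the lower barrier in electronic energy and in the zero-point-corrected energy alike: the order holds.

How often such an estimate holds was counted on some computed cases of the class; for further cases it may hold less often.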